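Which groups stand at the reacting atoms of this step, and which bonds change between them?

Start from the drawing: `FC(F)[CH2:6][OH:8].C/[CH:3]=[N:4]/C>>FC(F)[CH:6]=[O:8].C[CH2:3][NH:4]C`. As drawn, from left to right, this step is an uncatalysed transfer of two hydrogens from an alcohol to an imine.

On the left, `[OH:8][CH2:6]C(F)F` is an alcohol: C6 carries the oxygen O8, which bears H8, along with H6, a further hydrogen and a difluoromethyl group. Its partner `C/[CH:3]=[N:4]/C` is an imine: C3 carries a methyl group and a hydrogen, and N4, joined to it by a double bond, carries another methyl group. On the right, `[O:8]=[CH:6]C(F)F` is an aldehyde with the difluoromethyl group on its carbonyl carbon C6, and `C[CH2:3][NH:4]C` is an amine with an ethyl group and a methyl group on N4. H6 passes from C6 to C3: C6-H6 breaks and C3-H6 forms. H8 passes from O8 to N4: O8-H8 breaks and N4-H8 forms. C6-O8 rises to a double bond, and C3-N4 drops to a single bond.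

A reaction energy is the difference between the separate, relaxed molecules of the two sides; the two levels differ in how the energy is computed, not in the structures: the geometries are those of B3LYP-D3(BJ)/def2-SVP; the comparison is of electronic energies in the gas phase. At B3LYP-D3(BJ)/def2-SVP this step's reaction energy is 4.0 kcal/mol; at ωB97M-V/def2-TZVP it is 5.1 kcal/mol: the reaction energy shifts by +1.1 kcal/mol. Within the class, over 168 counted steps, the median shift is +1.7 kcal/mol and eight of ten fall between +0.2 kcal/mol and +2.8 kcal/mol; this step is among those counted and lies inside that span. As to a further step of the class, its reaction energy at B3LYP-D3(BJ)/def2-SVP plus 1.7 kcal/mol stands for the one at ωB97M-V/def2-TZVP, allowing 1.5 kcal/mol (how far that span reaches from its median); such a margin covers the move from one level to the other and says nothing of the error left at the second. This step by the rule: 4.0 kcal/mol plus 1.7 kcal/mol comes to 5.7 kcal/mol, against 5.1 kcal/mol at ωB97M-V/def2-TZVP, 0.6 kcal/mol away, inside the margin.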